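`FC(F)[CH2:1][OH:3].C[C:8](COC(F)(F)F)=[O:2]`

Four bonds have to be made and broken: H1-C1 and O3-H3 break, while H1-C8 and H3-O2 form. The reaction as drawn is `FC(F)[CH2:1][OH:3].C[C:8](COC(F)(F)F)=[O:2]>>FC(F)[CH:1]=[O:3].C[C@@H:8](COC(F)(F)F)[OH:2]`. As drawn, from left to right, this step is an uncatalysed transfer of two hydrogens from an alcohol to a carbonyl group. On the left, `[OH:3][CH2:1]C(F)F` carries a hydroxyl group on C1, with O3 bonded to H3 and C1 bonded to H1; C1 also bears a difluoromethyl group. Its partner `C[C:8](=[O:2])COC(F)(F)F` has C8 doubly bonded to O2, and C8 also bears a methyl group and a methylene group that leads through an oxygen to a trifluoromethyl group. In the first molecule, the two hydrogens to be lost stand on neighbouring atoms, C1 and O3; in the second, the two atoms that receive them, C8 and O2, are also bonded to each other. H1 passes from C1 to C8, and H3 passes from O3 to O2. C1-O3 rises to a double bond, and C8-O2 drops to a single bond. On the right stand `[O:3]=[CH:1]C(F)F` and `C[C@H:8]([OH:2])COC(F)(F)F`, and C8 now carries the former H1, O2, the methyl group and the methylene group. Neither the difluoromethyl group nor the trifluoromethyl group holds a bond that forms or breaks.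

Two conventions apply from here on. Unless the sentence names something else, read every energy as electronic energy at B3LYP-D3(BJ)/def2-SVP in the gas phase and every barrier as measured from the complex of the two partners. By bond order is meant the Wiberg bond order in the IAO basis, by charge the IAO charge. With H1 and H3 as the atoms to watch, once 1% of the stretch of the path in which the bonds change lies behind, the electronic energy at B3LYP-D3(BJ)/def2-SVP in the gas phase has come to 11.7 kcal/mol above the complex of the two partners; H1-C8 measures 1.92 Å (bond order 0.04), H3-O2 measures 1.62 Å (0.11), H1-C1 measures 1.10 Å (0.89), O3-H3 measures 0.98 Å (0.75).

How high is the barrier? The calculation finds a barrier that comes to 34.7 kcal/mol in electronic energy above the complex of the two partners at B3LYP-D3(BJ)/def2-SVP in the gas phase, set beside a barrier that comes to 40.0 kcal/mol in electronic energy above the complex of the two partners at ωB97M-V/def2-TZVP//B3LYP-D3(BJ)/def2-SVP in the gas phase. Where on the path does the transition state lie? The transition state comes at 42% of the stretch of the path in which the bonds change. How far have the four bonds changed there? At the transition state the four forming and breaking bonds stand, on average, at 53% of their change in bond order; under 40% counts as early and over 60% as late, so it is central; the per cent of the stretch measures something else, the place on the way. Do the bonds change together or one after the other? Along the path H3-O2 and H1-C8 change together. The path runs in one stage. How do the two bonds at H3 compare at the transition state, and the two at H1? H3-O2 and O3-H3 are about equally far along at the transition state, and at the transition state, H1-C1 and H1-C8 are about equally far along.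

Beyond the transition state, H1 and H3 are again the atoms to watch: once 76% of the stretch of the path in which the bonds change lies behind, the electronic energy at B3LYP-D3(BJ)/def2-SVP in the gas phase has come to 23.4 kcal/mol above the complex of the two partners; H1-C8 measures 1.12 Å (bond order 0.82), H3-O2 measures 0.98 Å (0.77), H1-C1 measures 1.73 Å (0.10), O3-H3 measures 1.66 Å (0.10). The point at 76% of that stretch is not the path's end: its energy stands 8.9 kcal/mol above the minimum at the product end of the path. The calculation gives a 14.5 kcal/mol reaction energy in electronic energy between the minima at the two ends of the path at B3LYP-D3(BJ)/def2-SVP in the gas phase.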